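`[H]/N=N/[C:9](=[O:7])[CH2:5][OH:3]`

On C9 of the reactant sit the carbonyl oxygen O7 and a nitrogen-nitrogen double bond that ends in a hydrogen; on the neighbouring carbon, C5, sit two hydrogens, one of them H5, and a hydroxyl group, O3 with its hydrogen H3. The step as drawn is `[H]/N=N/[C:9](=[O:7])[CH2:5][OH:3]>>[H]/N=N/[CH:9]([OH:7])[CH:5]=[O:3]`. What changes in this step is this: a carbon-hydrogen bond forms, a hydrogen-oxygen bond forms, a carbon-hydrogen bond breaks, a hydrogen-oxygen bond breaks, a carbon-oxygen single bond becomes a double bond and a carbon-oxygen double bond becomes a single bond; the class of this step holds steps that start from one molecule, taken from two public data sets and computed anew, that share one pattern of such changes with it. Of a structure only the changing bonds, and which of them have an atom in common, decide on membership; 10 non-hydrogen atoms is the largest member's size. The reactant is an open-chain acyl diazene with a hydroxyl group on the carbon next to its carbonyl carbon, and it carries no formal charge. C9 and C5 are directly bonded, with O7 on C9 and O3 on C5, so the heavy reacting atoms run as a chain: O7, C9, C5, O3. Two hydrogens change their partners in this step: C5-H5 breaks and C9-H5 forms, and O3-H3 breaks and O7-H3 forms. C5-O3 rises to a double bond and C9-O7 drops to a single bond. At the saddle point the reacting atoms form a ring of six atoms: C9, O7, H3, O3, C5 and H5. The product, an isomer of the reactant, is an aldehyde: C5 now bears O3 as its carbonyl oxygen and one hydrogen, and C9 bears the former H5 and the new hydroxyl group, O7-H3. Electronic energies in the gas phase, barriers from the minimum at the reactant end of the path; both levels on geometries from B3LYP-D3(BJ)/def2-SVP. -0.1 kcal/mol: by so much this step's barrier moves from B3LYP/def2-SVP, 43.1 kcal/mol, to B3LYP-D3(BJ)/def2-SVP, 43.0 kcal/mol. Eight of ten of the 80 steps of its class computed alike show a move between -1.2 kcal/mol and +0.1 kcal/mol, with a median of -0.5 kcal/mol: this step lies inside that span. A small median move, -0.5 kcal/mol: the allowance is what to mind; the barrier at B3LYP-D3(BJ)/def2-SVP of a next step computed alike is estimated by its barrier at B3LYP/def2-SVP with the class's median added, give or take 0.7 kcal/mol: in the class itself that held for eight of ten or more of the steps. Left as it stands, this step's 43.1 kcal/mol at B3LYP/def2-SVP lies 0.1 kcal/mol from its barrier at B3LYP-D3(BJ)/def2-SVP; once the median is added the distance is 0.4 kcal/mol (the sum: 42.6 kcal/mol): within the allowance; on this step the median added makes the miss larger, not smaller. The 80 steps counted include this step.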